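In the reactant `[CH:5]#[C:3][C@@H:9](CCC)[O:6][S:7]C`, C9 bears a propyl group and one hydrogen, and it links the oxygen O6 to the alkyne carbon C3. The triple bond joins C3 to the terminal carbon C5, which carries one hydrogen. O6 is bonded to S7, and S7 bears a methyl group. The product `CCC[CH:9]=[C:3]=[CH:5][S@@:7](C)=[O:6]` keeps the propyl group on C9 and the methyl group on S7, but the connections differ. C9, C3 and C5 now form an allene, and S7 is bonded to C5 with O6 as its double-bonded oxygen. Reading the two structures against each other, C5-S7 forms and C9-O6 breaks. C3-C9 rises to a double bond, O6-S7 rises to a double bond, and the triple bond C5-C3 becomes a double bond. The reacting atoms form a ring of five atoms at the transition state.

From these structures one would expect the sulfur lone pair to reach across to C5 as the C9-O6 bond loosens. The electrons of the triple bond should slide along the chain in the same event. No intermediate was expected, and the forecaster pictured one continuous stage through a single transition state. The forecaster reasoned that the sulfur-oxygen bond of the product would be far stronger than the weak oxygen-sulfur single bond of the reactant. It concluded that the step should be clearly exothermic and that the transition state should lie early. The forecaster pictured sulfur as a soft, polarizable nucleophile able to begin bonding to C5 from a distance. It expected C5-S7 to run ahead of C9-O6 within the single event. The forecaster also reasoned that a sulfur nucleophile and a weak bond to break should give an accessible barrier.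

The level is B3LYP-D3(BJ)/def2-SVP in the gas phase and the energies are given in electronic energy, unless something else is named; a barrier is counted from the minimum at the reactant end of the path. Bond orders are Wiberg bond orders in the IAO basis and charges are IAO charges. The atom pairs to look at on the way up are S7 with C5 and C9 with O6. In the calculation, at 25% of the stretch of the path in which the bonds change the electronic energy at B3LYP-D3(BJ)/def2-SVP in the gas phase is 15.5 kcal/mol above the minimum at the reactant end of the path, with C5-S7 at 2.55 Å (bond order 0.18), C9-O6 at 1.61 Å (0.75).

How high is the saddle point? The calculation gives a barrier in electronic energy above the minimum at the reactant end of the path at B3LYP-D3(BJ)/def2-SVP in the gas phase that comes to 19.6 kcal/mol. Beside it stands a barrier in electronic energy above the minimum at the reactant end of the path at ωB97M-V/def2-TZVP//B3LYP-D3(BJ)/def2-SVP in the gas phase that comes to 21.1 kcal/mol. The blind forecast of 22.0 kcal/mol for the barrier in electronic energy above the minimum at the reactant end of the path at B3LYP-D3(BJ)/def2-SVP in the gas phase came out 2.4 kcal/mol too high.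

Where on the path does the saddle point lie? Here the transition state comes at 43% of the stretch of the path in which the bonds change. The blind forecast that the transition state would be early does not hold: judged by how far the bond changes have come, the transition state is central.

The same two atom pairs are worth a look on the far side of the saddle point. Past the transition state, at 51% of the stretch of the path in which the bonds change the electronic energy at B3LYP-D3(BJ)/def2-SVP in the gas phase is 18.9 kcal/mol above the minimum at the reactant end of the path, with C5-S7 at 2.25 Å (bond order 0.46), C9-O6 at 2.01 Å (0.36).

Do the two bonds change together or one after the other? Along the computed path, C5-S7 is half changed at 46% of the stretch of the path in which the bonds change, and C9-O6 is half changed at 42% of that stretch. The blind forecast that C5-S7 would change before C9-O6 along the path stays open: the calculation does not settle it. As for the overall form of the path, the forecast that the path would run in one stage holds: the path runs in one stage.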